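`[H]/N=C1/[C:1](N)(/[C:8](C)=[N:4]/[H])[C:7]1(C)[OH:5]`

To the forecaster the step was a ring opening tied to an internal proton transfer, and it reasoned toward numbers from that reading. The forecaster thought of the breaking carbon-carbon bond as sending its electron pair toward C8 and N4, while the oxygen lone pair was thought to fold into a carbon-oxygen double bond as the proton left. The forecaster pictured a cyclic array of six reacting atoms that should let the proton be handed over with little angular cost. Opening of the small ring was expected to drive the step, the amino group on C1 was expected to support the new double bond, and N4 was expected to take up a proton readily. The forecaster argued that cleaving a carbon-carbon bond while a proton changes hands should nonetheless cost real energy, so a barrier of ordinary thermal size for such a cleavage was expected. The forecaster reasoned that C1-C7 would be stretched but not severed at the transition state, since the carbon-carbon bond should elongate before the proton moves. The proton was expected to sit roughly between its two partners, somewhat nearer the nitrogen. The forecaster concluded that the transition state would be central.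

The structures themselves set the frame. The reactant is `[H]/N=C1/[C:1](N)(/[C:8](C)=[N:4]/[H])[C:7]1(C)[OH:5]`, a three-membered carbon ring in which C1 carries an amino group and the imine side chain with C8 and N4. C7 carries a methyl group and the hydroxyl group made of O5 and H5. The product is `[H]/N=C(/[C:1](N)=[C:8](/C)[NH2:4])[C:7](C)=[O:5]`, an open chain. Between the two pictures N4-H5 forms, O5-H5 breaks and C1-C7 breaks. C7-O5 rises to a double bond, C1-C8 rises to a double bond, and C8-N4 drops to a single bond. The reacting atoms O5, C7, C1, C8, N4 and H5 form a ring of six atoms at the transition state.

The geometry is the next question, and the calculation gives lengths of 1.62 Å for N4-H5 and 1.02 Å for O5-H5 and 1.92 Å for C1-C7 at the transition state. A word on terms is needed for the bond analysis: by bond order is meant the Wiberg bond order in the IAO basis, by charge the IAO charge, at B3LYP-D3(BJ)/def2-SVP on the data set's geometries. The two bonds to the proton show a bond order of 0.22 for N4-H5 at the transition state and a bond order of 0.65 for O5-H5. For the ring bond the calculation gives a bond order of 0.53 for C1-C7. On how far each has come: N4-H5 has made 11% of its change in bond order, and O5-H5 has made 12% of its change in bond order. For the ring bond, C1-C7 has made 37% of its change in bond order. On the three as a group: on average the three forming and breaking bonds stand at 20% of their change in bond order.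

The energies need a convention: the level is B3LYP-D3/TZVP in the gas phase and the energies are given in electronic energy, unless something else is named; a barrier is counted from the reactant as the data set optimised it on its own. The saddle point and the energies, at B3LYP-D3/TZVP, come from the RGD1 data set, which assigned the saddle point to this reaction with a trained classifier and reports no path followed from it at a DFT level; ours, on the data set's geometries, are the bond orders and charges, at B3LYP-D3(BJ)/def2-SVP. For the forward direction the calculation gives a barrier in electronic energy at B3LYP-D3/TZVP in the gas phase (above the reactant as the data set optimised it on its own) that comes to 2.1 kcal/mol. The balance of the two sides is a reaction energy in electronic energy at B3LYP-D3/TZVP in the gas phase (between the molecules of the two sides, each as the data set optimised it on its own) that comes to -35.7 kcal/mol. For the way back the calculation gives a reverse barrier in electronic energy at B3LYP-D3/TZVP in the gas phase (above the product as the data set optimised it on its own) that comes to 37.8 kcal/mol.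

The verdicts can now be placed item by item. On the barrier: the blind forecast of 27.0 kcal/mol for the barrier in electronic energy at B3LYP-D3/TZVP in the gas phase (above the reactant as the data set optimised it on its own) was 24.9 kcal/mol too high. On the ring bond: the blind forecast of 2.05 Å for C1-C7 at the transition state was 0.13 Å too long, which counts as a hit. On the proton and the nitrogen: the forecast of 1.30 Å for N4-H5 was 0.32 Å too short. On the position of the saddle point: the blind forecast that the transition state would be central does not hold: this is an early transition state.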